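Read the drawing for what sits on and next to the reacting atoms: `[H]/N=[CH:6]/[CH2:3][N:2](N)[NH2:1]>>N[N:2]=[CH2:3].[H]/N=[CH:6]/[NH2:1]`. In this step, as in every member of its class, a carbon-nitrogen bond forms, a carbon-carbon bond breaks, a nitrogen-nitrogen bond breaks and a carbon-nitrogen single bond becomes a double bond; the members are steps that start from one molecule, all from a public data set and recomputed here. The sorting looks at the changing bonds and at which of them share an atom, at nothing beyond in the molecule; the members hold up to 9 non-hydrogen atoms. The starting molecule is a short open chain with no formal charge on any atom. C6 is an imine carbon: it carries one hydrogen and a double bond to an unlabelled nitrogen, which bears a hydrogen of its own. C6 is joined to C3, a methylene carbon with two hydrogens. C3 is joined to N2, a nitrogen with no hydrogen on it. N2 bears two amino groups instead, one unlabelled and one whose nitrogen is N1, with two hydrogens. The four reacting atoms are therefore a chain running from C6 through C3 and N2 to N1. N2-N1 breaks and the new N1-C6 bond forms, which hands the amino group of N1 from N2 to C6. C3-C6 breaks and C3-N2 rises to a double bond. At the saddle point the reacting atoms form a ring of four atoms. One molecule gives two: the hydrazone of formaldehyde, with a new double bond between the methylene carbon C3 and N2, and formamidine, in which the imine carbon C6 now bears the amino nitrogen N1. Geometries from B3LYP-D3(BJ)/def2-SVP; on them electronic energies in the gas phase, barriers from the minimum at the reactant end of the path. Between M06-2X/def2-TZVP and ωB97M-V/def2-TZVP this step's barrier moves by -1.3 kcal/mol: from 65.1 kcal/mol to 63.8 kcal/mol. For that change the class's median is -1.0 kcal/mol over 57 steps computed alike; eight of ten lie between -1.8 kcal/mol and -0.1 kcal/mol; this step lies inside that span. For a next step of this class computed alike, add the class's median to its barrier at M06-2X/def2-TZVP and allow 0.9 kcal/mol either way for the barrier at ωB97M-V/def2-TZVP: it held in eight of ten or more of these steps. This step's own barriers, 65.1 kcal/mol at M06-2X/def2-TZVP and 63.8 kcal/mol at ωB97M-V/def2-TZVP, differ by 1.3 kcal/mol; the sum with the median, 64.1 kcal/mol, is 0.3 kcal/mol off, within the allowance. The 57 steps counted include this step.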